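Let us start with what stands on the board: the cyclopentyl member, `[CH2:1]=[CH:2][C@@H:4]([S:9][C:8]#[N:6])C1CCCC1`, and its partner with the aryl ring, `[CH2:1]=[CH:2][C@@H:4]([S:9][C:8]#[N:6])c1ccc(C(C)=O)cc1`. Both are allylic thiocyanates. A terminal alkene, C1 and C2, is joined to C4, and C4 also bears the sulfur S9. S9 is joined to C8, and C8 carries the nitrogen N6 by a triple bond. The two molecules differ on C4 and nowhere else. One has a cyclopentyl ring there, and the other has a benzene ring with an acetyl group para to C4. C4 is an atom that loses a bond in this step. The varied group therefore sits directly on a reacting atom.

Here is the step as drawn for the cyclopentyl member: `C1CCC([C@@H:4]([CH:2]=[CH2:1])[S:9][C:8]#[N:6])C1>>C1CCC(/[CH:4]=[CH:2]/[CH2:1][N:6]=[C:8]=[S:9])C1`. The 4-acetylphenyl member draws the same way. N6-C1 forms and S9-C4 breaks. C4-C2 rises to a double bond, C2-C1 drops to a single bond, C8-S9 rises to a double bond, and N6-C8 drops from a triple to a double bond. At the transition state, C1, C2, C4, S9, C8 and N6 make up a ring of six atoms. In the product, the varied group stands directly on the new double bond.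

What should the group on C4 do? The forecaster pictured C4 as becoming trigonal with some developing positive character. One would expect a group that conjugates with the forming C2-C4 double bond to stabilize such a transition state. The forecaster reasoned that the aryl ring would do this and would also give a conjugated product. It thought the cyclopentyl group would offer no such conjugation. The acetyl group should blunt part of the aryl effect without removing it. The forecaster concluded that the 4-acetylphenyl member would have the lower barrier, with the acetyl group trimming the advantage.

The level here is ωB97M-V/def2-TZVP//B3LYP-D3(BJ)/def2-SVP in the gas phase and the kind of energy electronic energy, save where another is named; a barrier is measured from the reactant at its lowest located minimum. The blind forecast that the 4-acetylphenyl member would have the lower barrier holds: the barrier in electronic energy above the reactant at its lowest located minimum at ωB97M-V/def2-TZVP//B3LYP-D3(BJ)/def2-SVP in the gas phase for the cyclopentyl member, 24.8 kcal/mol, is higher than that for the 4-acetylphenyl member, 22.7 kcal/mol. As for the gap itself, the blind forecast of 2.0 kcal/mol for the gap by which the 4-acetylphenyl member would lie below the other, both barriers taken in electronic energy above the reactant at its lowest located minimum at ωB97M-V/def2-TZVP//B3LYP-D3(BJ)/def2-SVP in the gas phase, came out 0.1 kcal/mol too small, which counts as a hit. Going across the pair, the barrier in electronic energy above the reactant at its lowest located minimum at ωB97M-V/def2-TZVP//B3LYP-D3(BJ)/def2-SVP in the gas phase of the 4-acetylphenyl member lies 2.1 kcal/mol below that of the cyclopentyl member.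

Now the two transition states. We ask about S9-C4 to begin with, the bond on the carbon that bears the change, and then about N6-C1 at the other end of the ring. By bond order is meant the Wiberg bond order in the IAO basis, at B3LYP-D3(BJ)/def2-SVP. Reading both bonds in each structure, at the transition state of the cyclopentyl member, S9-C4 is further along than N6-C1, and S9-C4 is further along than N6-C1 at the transition state of the 4-acetylphenyl member. Side by side, the two members are about the same in the mean share of their change in bond order that the two forming and breaking bonds have made, the share of its change in bond order that N6-C1 has made and the share of its change in bond order that S9-C4 has made, all at the transition state.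

Where on the path do the two saddle points sit? The transition state is central in both members. How evenly do the bonds change in each member? The synchronicity at the transition state of the cyclopentyl member, 0.59, is larger than that at the transition state of the 4-acetylphenyl member, 0.52. And where does each step end? The reaction energy in electronic energy between the reactant and the product, each at its lowest located minimum at ωB97M-V/def2-TZVP//B3LYP-D3(BJ)/def2-SVP in the gas phase for the cyclopentyl member, -4.4 kcal/mol, is higher than that for the 4-acetylphenyl member, -8.0 kcal/mol. We close with a second pair of barriers for the two members: the barrier in electronic energy above the reactant at its lowest located minimum at B3LYP-D3(BJ)/def2-SVP in the gas phase for the 4-acetylphenyl member, 12.1 kcal/mol, is lower than that for the cyclopentyl member, 16.3 kcal/mol.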